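`COC/[N:8]=[C:2](\C)[O:4][C:7](C)=O>>COC[N:8]([C:2](C)=[O:4])[C:7](C)=O`

`C[C:7](=O)[O:4]/[C:2](C)=[N:8]/c1ccccc1F>>C[C:7](=O)[N:8](c1ccccc1F)[C:2](C)=[O:4]`

One class holds both reactions shown: taken from left to right as drawn, either one is a Mumm rearrangement.

The single change between the two structures is the group on N8: a methoxymethyl group in the methoxymethyl member, a 2-fluorophenyl ring in the 2-fluorophenyl member. On the left-hand side of each reaction stands a molecule whose reacting part is an open chain. N8 is double-bonded to C2, C2 carries a methyl group and O4, and O4 is joined to C7, the carbonyl carbon of an acetyl group. On the right-hand side stands an imide: N8 carries two acetyl groups, one with C2 as its carbonyl carbon and O4 as its carbonyl oxygen, the other with C7 as its carbonyl carbon. The right-hand side has the new single bond N8-C7, and O4-C7 is gone. C2-O4 rises to a double bond and C2-N8 drops to a single bond. On both sides the changed group stands directly on N8, an atom whose bonds change. In the methoxymethyl member a methylene carbon is attached to N8, and the ether oxygen lies one atom beyond it. In the 2-fluorophenyl member a ring carbon is attached to N8, and the fluorine stands on the neighbouring ring carbon.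

The structures of reactants and products were optimised once, in the gas phase, and both media use them; right-hand side less left-hand side, taken between the reactant and the product, each at its lowest located minimum: that is either member's reaction energy; the four reaction energies are electronic energies, computed at B3LYP-D3(BJ)/def2-SVP; lower means further towards the negative; at 1.0 kcal/mol or less apart, two reaction energies are too close to call.

The methoxymethyl member's reaction energy in the gas phase amounts to -20.4 kcal/mol, the 2-fluorophenyl member's to -14.5 kcal/mol, so that the methoxymethyl member lies 5.9 kcal/mol lower.

The reaction energies in a conductor-like polarizable continuum model of toluene are -20.5 kcal/mol (the methoxymethyl member) and -15.2 kcal/mol (the 2-fluorophenyl member); the difference comes to 5.3 kcal/mol, and the lower value belongs to the methoxymethyl member.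

On paper, the 2-fluorophenyl member's reaction forwards and the methoxymethyl member's backwards add up to an exchange, whose energy is the 2-fluorophenyl member's reaction energy less the methoxymethyl member's.

As the medium changes, the methoxymethyl member's reaction energy shifts by -0.1 kcal/mol, the 2-fluorophenyl member's by -0.7 kcal/mol; with its sign, the difference is +5.9 kcal/mol before and +5.3 kcal/mol after the change, 0.6 kcal/mol apart.

In this class, where 136 pairs of 109 reactions are counted, signs aside, the median is 0.5 kcal/mol for a reaction energy's shift and 0.3 kcal/mol for a difference's change, and 0.6 kcal/mol bounds the change in eight pairs out of ten; for the 96 pairs that can be ranked in the gas phase, the ranking in the conductor-like model of toluene is the same in 93, reversed in none and too close to call in 3; that count includes this pair.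

Given a further pair from this class, carry the difference in the gas phase over unchanged; eight times out of ten the difference in the conductor-like model of toluene lies within 0.6 kcal/mol of that; in 93 of the 96 ranked pairs the lower member stays the same; single reaction energies are shifted more, but less than twice as much: 0.5 kcal/mol against 0.3 kcal/mol in the median; the counts compare one setting with the other and give no verdict on the continuum model.

For this pair the rule is off by 0.6 kcal/mol, a miss within the 0.6 kcal/mol that covers eight pairs in ten; in the gas phase as in the conductor-like model of toluene, the lower reaction energy belongs to the methoxymethyl member.

How often such an estimate holds was counted on some computed cases of the class; for further cases it may hold less often.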